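Let us start with what the drawing shows. The three-atom partner `[CH:2]#[N+:9][NH-:1]` runs C2, N9, N1, with a hydrogen on C2 and one on N1, a formal plus on N9 and a formal minus on N1. The alkene `CO/[CH:3]=[CH:8]/[N+](=O)[O-]` carries a methoxy group on C3 and a nitro group on C8. C2-C3 forms and N1-C8 forms, so a ring closes, and the product `CO[C@H]1C=NN[C@@H]1[N+](=O)[O-]` keeps the methoxy and nitro groups on neighbouring ring carbons.

How high is the climb, judged from the structures alone? The forecaster reasoned that the nitro group makes C3 the electrophilic carbon of the alkene. It reasoned that C2 is the nucleophilic end of the three-atom partner, so that the pairing of the ends should be the electronically suited one. The methoxy group was expected to take back some of the nitro group's help. The forecaster judged the three-atom partner to be very reactive, so the barrier should stay low. For the reaction energy, the forecaster argued that trading pi bonds for two sigma bonds should release a great deal of energy.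

Before any number goes on the board we fix our convention: the level is ωB97M-V/def2-TZVP//B3LYP-D3(BJ)/def2-SVP in the gas phase and the energies are given in electronic energy, unless something else is named; a barrier is counted from the separated molecules. With that, we write down an 8.5 kcal/mol barrier in electronic energy above the separated molecules at ωB97M-V/def2-TZVP//B3LYP-D3(BJ)/def2-SVP in the gas phase. On the height of the saddle point, the blind forecast of 8.0 kcal/mol for the barrier in electronic energy above the separated molecules at ωB97M-V/def2-TZVP//B3LYP-D3(BJ)/def2-SVP in the gas phase came out 0.5 kcal/mol too low, which counts as a hit. The other side of the profile shows a reaction energy in electronic energy between the separate, relaxed molecules of the two sides at ωB97M-V/def2-TZVP//B3LYP-D3(BJ)/def2-SVP in the gas phase that comes to -63.7 kcal/mol. The blind forecast of -51.0 kcal/mol for the reaction energy in electronic energy between the separate, relaxed molecules of the two sides at ωB97M-V/def2-TZVP//B3LYP-D3(BJ)/def2-SVP in the gas phase came out 12.7 kcal/mol too high.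

Now we walk through the kinds of energy for the same saddle point. As the opening correction, going from electronic energy to electronic energy with zero-point energy at B3LYP-D3(BJ)/def2-SVP in the gas phase raises the barrier, counted from the separated molecules, by 1.2 kcal/mol. The enthalpy of activation is the difference in enthalpy between the transition state and the chosen starting point, that is, the electronic energy with zero-point and thermal terms added. Here going from electronic energy to enthalpy at B3LYP-D3(BJ)/def2-SVP in the gas phase moves the barrier, counted from the separated molecules, by 0.5 kcal/mol, which counts as about the same. Next on the board, going from electronic energy to free energy (harmonic, 1 atm) at B3LYP-D3(BJ)/def2-SVP in the gas phase raises the barrier, counted from the separated molecules, by 13.0 kcal/mol. Treating the low modes after Grimme and moving to the other standard state, we arrive at a 19.9 kcal/mol barrier in free energy (low modes after Grimme, 1 M) above the separated molecules at ωB97M-V/def2-TZVP//B3LYP-D3(BJ)/def2-SVP in the gas phase.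

What remains is the starting point of the count. The two partners form a complex on their way in, and from that zero the calculation has a 15.1 kcal/mol barrier in electronic energy above the complex of the two partners at ωB97M-V/def2-TZVP//B3LYP-D3(BJ)/def2-SVP in the gas phase.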